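Four bonds have to change in `COC[CH2:3][OH:5].C[CH:9]=[O:1]>>COC[CH:3]=[O:5].C[CH2:9][OH:1]`: H3-C9 and H5-O1 form, while H3-C3 and O5-H5 break. As drawn, from left to right, this step is an uncatalysed transfer of two hydrogens from an alcohol to a carbonyl group.

The alcohol is `COCCO` and the carbonyl partner is acetaldehyde, `CC=O`. Out come the aldehyde `COCC=O` and ethanol `CCO`. Anyone who has run a few alcohol-to-aldehyde changes will want to look at the two reacting ends separately, so take the labelled forms one at a time.

On the alcohol side, `COC[CH2:3][OH:5]`, the reacting carbon is C3, a methylene carbon. It carries H3, a second hydrogen that stays where it is, the hydroxyl oxygen O5, and a neighbouring methylene carbon. That neighbouring carbon bears the methoxy group, so the ether oxygen sits one carbon away from C3 and takes no part in the bond changes. O5 carries H5, the other hydrogen that moves.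

On the carbonyl side, `C[CH:9]=[O:1]`, the reacting carbon is C9. It carries a methyl group and one hydrogen, and it is double-bonded to O1. O1 has no other neighbour.

Now follow the atoms across. H3 leaves C3 and ends up on C9. H5 leaves O5 and ends up on O1. Each of the two hydrogens therefore crosses from one molecule to the other. At the alcohol end, C3-O5 rises to a double bond, and C3 ends as an aldehyde carbon that keeps its remaining hydrogen and its methoxy-bearing neighbour. At the carbonyl end, C9-O1 drops to a single bond, and C9 ends as the alcohol carbon of ethanol, with its methyl group and original hydrogen in place.

No carbon-carbon bond forms or breaks anywhere, and the methoxy group comes through as drawn. Each side of the arrow holds one alcohol and one aldehyde. The two sides differ in which of the two carbon chains carries the carbonyl group: the chain with the methoxy group or the plain one.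

How far a bond has come means the share that it has made of its change in Wiberg bond order between the path's two ends; energies are electronic, at B3LYP-D3(BJ)/def2-SVP, in the gas phase, counted from the complex of the two partners. 30.5 kcal/mol is the barrier, +2.3 kcal/mol the reaction energy. The saddle point has H3-C9 at 1.35 Å (bond order 0.45), H5-O1 at 1.18 Å (bond order 0.45), H3-C3 at 1.33 Å (bond order 0.47) and O5-H5 at 1.21 Å (bond order 0.42). 50%: so far, on the mean, the four forming and breaking bonds have come at the saddle point; over 93 steps of the class, computed alike, the median is 51%, and the middle eight tenths run from 48% to 53%: this step lies inside that span. These steps split at their median reaction energy, +5.8 kcal/mol: the less uphill half has its saddle points at a median of 50%, the other half at 52%: in this class the bonds have come less far at the saddle points of the less uphill steps; this step is of the less uphill half. The 154 classes computed alike, cut in three by their median reaction energies: in the most downhill third (-108.0 kcal/mol to -35.0 kcal/mol) the classes' saddle points lie at a median of 26%, in the middle third at 39%, in the third at the uphill end (-10.0 kcal/mol to +38.3 kcal/mol) at 51%; this step's class, at +5.8 kcal/mol, is of the last third; for related steps textbooks know this direction, the more downhill the earlier the saddle point, as the Hammond postulate. In this step's class the bonds have come within 3 points of the class's median in eight of ten or more of the steps: so much to allow for on a next step of the class; less far the less uphill that next step is.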